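`N#C[C:2]1=[C:5](c2ccc(F)cc2)[O:8][C:7](=[O:1])[C:6]1=[O:9]`

The reactant is a five-membered ring of C2, C5, O8, C7 and C6, with O8 as its one ring oxygen. C2 bears the cyano group and is drawn double-bonded to C5, which bears the fluorophenyl group and is joined to O8. O8 links C5 to C7, and C7 carries O1 as a carbonyl oxygen. C7 is also bonded to C6, a second carbonyl carbon, which carries O9 and is bonded to C2. C7 thus stands between the ring oxygen and a neighbouring carbonyl carbon, with its own carbonyl oxygen attached.

The reaction as drawn is `N#C[C:2]1=[C:5](c2ccc(F)cc2)[O:8][C:7](=[O:1])[C:6]1=[O:9]>>N#C[C:2]([C:5](c1ccc(F)cc1)=[O:8])=[C:6]=[O:9].[C-:7]#[O+:1]`. The step drawn here, read from left to right, is a loss of carbon monoxide from a furan-2,3-dione to an alpha-oxoketene. Two bonds break, O8-C7 and C7-C6, both at C7, so C7 leaves the ring with O1 as carbon monoxide. What remains is an open chain built around C2. In the drawn products, O8-C5 rises to a double bond, C6-C2 rises to a double bond, C7-O1 rises to a triple bond, and C2-C5 drops to a single bond. O9 stays attached to C6, so C2, C6 and O9 make up the ketene end. C5 and O8 make up a ketone carbonyl next to the fluorophenyl group, and the cyano group stays on C2.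

How high is the barrier for this change of bonds, and how far does the number differ from one level to another? The saddle point and the minima on both sides were optimised at B3LYP-D3(BJ)/def2-SVP in the gas phase, and every other level named here is a single point on those geometries. Unless something else is named, an energy here is an electronic energy at B3LYP-D3(BJ)/def2-SVP in the gas phase and a barrier is counted from the reactant at its lowest located minimum. For the level of the geometries, the calculation finds a barrier of 32.8 kcal/mol at B3LYP-D3(BJ)/def2-SVP in the gas phase, in electronic energy, above the reactant at its lowest located minimum. The overall balance of the step is a reaction energy of 27.0 kcal/mol at B3LYP-D3(BJ)/def2-SVP in the gas phase, in electronic energy, between the separate, relaxed molecules of the two sides.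

The next level, B3LYP-D3(BJ)/def2-TZVP, keeps the functional of the geometries and changes the basis set. On those geometries it yields a barrier of 28.7 kcal/mol at B3LYP-D3(BJ)/def2-TZVP//B3LYP-D3(BJ)/def2-SVP in the gas phase, in electronic energy, above the reactant at its lowest located minimum. From B3LYP-D3(BJ)/def2-SVP to B3LYP-D3(BJ)/def2-TZVP//B3LYP-D3(BJ)/def2-SVP the barrier, counted from the reactant at its lowest located minimum, falls by 4.1 kcal/mol; both barriers are in electronic energy in the gas phase. The balance of the step comes out as a reaction energy of 20.1 kcal/mol at B3LYP-D3(BJ)/def2-TZVP//B3LYP-D3(BJ)/def2-SVP in the gas phase, in electronic energy, between the separate, relaxed molecules of the two sides.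

Two other functionals come next, each with that basis set. The first of them, M06-2X/def2-TZVP, yields a barrier of 30.6 kcal/mol at M06-2X/def2-TZVP//B3LYP-D3(BJ)/def2-SVP in the gas phase, in electronic energy, above the reactant at its lowest located minimum. From B3LYP-D3(BJ)/def2-SVP to M06-2X/def2-TZVP//B3LYP-D3(BJ)/def2-SVP the barrier, counted from the reactant at its lowest located minimum, falls by 2.2 kcal/mol; both barriers are in electronic energy in the gas phase. The balance of the step is then a reaction energy of 18.1 kcal/mol at M06-2X/def2-TZVP//B3LYP-D3(BJ)/def2-SVP in the gas phase, in electronic energy, between the separate, relaxed molecules of the two sides.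

The second, ωB97X-D/def2-TZVP, yields a barrier of 32.2 kcal/mol at ωB97X-D/def2-TZVP//B3LYP-D3(BJ)/def2-SVP in the gas phase, in electronic energy, above the reactant at its lowest located minimum. For the balance of the step, the same geometries give a reaction energy of 20.0 kcal/mol at ωB97X-D/def2-TZVP//B3LYP-D3(BJ)/def2-SVP in the gas phase, in electronic energy, between the separate, relaxed molecules of the two sides. From B3LYP-D3(BJ)/def2-SVP to ωB97X-D/def2-TZVP//B3LYP-D3(BJ)/def2-SVP the barrier, counted from the reactant at its lowest located minimum, moves by 0.6 kcal/mol: the two values count as about the same; both barriers are in electronic energy in the gas phase.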